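`Cl[C:9]([CH:4]=[C:2]=[O:5])=[O:10].FC(F)(F)[C:7]#[CH:3]>>FC(F)(F)[c:7]1[o:10][c:9](Cl)[cH:4][c:2](=[O:5])[cH:3]1`

`Cl[C:9]([CH:4]=[C:2]=[O:5])=[O:10].C[Si](C)(C)[C:7]#[CH:3]>>C[Si](C)(C)[c:7]1[o:10][c:9](Cl)[cH:4][c:2](=[O:5])[cH:3]1`

Each of the two reactions drawn here, read from left to right, is a [4+2] cycloaddition of an alpha-oxoketene with an alkyne to a 4H-pyran-4-one.

What stays the same in the trifluoromethyl member and the trimethylsilyl member is the ketene partner, `Cl[C:9]([CH:4]=[C:2]=[O:5])=[O:10]`. Its ketene unit runs over C4, C2 and O5. C4 carries one hydrogen and is bonded to C9, an acid chloride carbon that holds the chlorine and the carbonyl oxygen O10. The other partner in each member is a terminal alkyne: C3 carries a hydrogen and C7 carries the group.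

Two bonds form, O10-C7 and C2-C3, and no bond is drawn as breaking. The carbonyl oxygen joins the substituted alkyne carbon, and the central ketene carbon joins the alkyne carbon that has the hydrogen. C9-C4 rises to a double bond, while O10-C9 and C4-C2 each drop to a single bond. C7-C3, a triple bond in the alkyne, is a double bond in the product.

The one change is the group on C7: trifluoromethyl in one member, trimethylsilyl in the other. C7 gains a bond, so the group sits directly on a reacting atom.

Each product is a six-membered ring. The chlorine stays on C9, O5 is the ketone oxygen on C2, and the group stays on C7, beside the ring oxygen O10.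

At 1.0 kcal/mol or less a gap counts as too close to call; the geometries come from B3LYP-D3(BJ)/def2-SVP for both levels; every barrier below is an electronic energy in the gas phase; both members' barriers are counted from the separated molecules.

The barriers at B3LYP-D3(BJ)/def2-SVP are 18.9 kcal/mol for the trifluoromethyl member and 11.7 kcal/mol for the trimethylsilyl member; between the two lies a gap of 7.2 kcal/mol, the trimethylsilyl member being the lower.

For the trifluoromethyl member the barrier at B3LYP-D3(BJ)/def2-TZVP is 23.0 kcal/mol, for the trimethylsilyl member it is 15.7 kcal/mol: the trimethylsilyl member has the lower one, by 7.3 kcal/mol.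

The change from B3LYP-D3(BJ)/def2-SVP to B3LYP-D3(BJ)/def2-TZVP moves the trifluoromethyl member's barrier by +4.1 kcal/mol and the trimethylsilyl member's by +4.0 kcal/mol; the gap, the trimethylsilyl member's barrier less the trifluoromethyl member's, goes from -7.2 kcal/mol to -7.3 kcal/mol: a move of 0.1 kcal/mol.

For the 299 pairs counted in this class, which 216 reactions make up, the sizes of the moves have these medians: 3.6 kcal/mol for a barrier, 0.3 kcal/mol for a gap; for eight of ten gaps the move is 0.6 kcal/mol or less; 196 of the pairs have a gap that is called at B3LYP-D3(BJ)/def2-SVP: at B3LYP-D3(BJ)/def2-TZVP the order is kept in 179 of these, turned round in none and too close to call in 17; this pair is among those counted.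

For a further pair of this class, the gap at B3LYP-D3(BJ)/def2-SVP carries over to B3LYP-D3(BJ)/def2-TZVP as it is, within 0.6 kcal/mol in eight cases of ten; a barrier by itself moves by 3.6 kcal/mol in the median, at least twice as far as a gap (0.3 kcal/mol); the 0.6 kcal/mol comes from the spread of the gaps' moves and holds nothing of the error of either level.

Here the gap moves by 0.1 kcal/mol and so lies within the 0.6 kcal/mol that eight of ten keep; the trimethylsilyl member has the lower barrier at B3LYP-D3(BJ)/def2-SVP and at B3LYP-D3(BJ)/def2-TZVP alike: the order holds.

How often such an estimate holds was counted on some computed cases of the class; for further cases it may hold less often.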